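`CO/[CH:2]=[CH:7]/[CH2:5][SiH3:1]`

Which bonds change in this step, and how high is its barrier?

Start with the groups on the reacting atoms as drawn. C2 carries a methoxy group and one hydrogen, and a double bond joins it to C7, which carries one hydrogen of its own. C7 is also bonded to C5, a methylene carbon, and C5 carries the silyl group, whose silicon atom Si1 bears three hydrogens. The methoxy group on C2 and the carbon C5 on C7 stand trans across the double bond. Here is the step as drawn: `CO/[CH:2]=[CH:7]/[CH2:5][SiH3:1]>>CO[C@H:2]([CH:7]=[CH2:5])[SiH3:1]`.

The step drawn here, read from left to right, is a 1,3-silyl shift of an allylsilane.

Count the atoms on each side of the arrow and you find the same ones, so reactant and product are isomers. Everything that changes lies in the three-carbon chain C2, C7, C5 and at Si1. Four bonds are involved, and we can take them one at a time. Si1-C5 breaks. Si1-C2 forms. C5-C7 rises to a double bond. C7-C2 drops to a single bond. All four belong to this one step. Each carbon of the chain keeps the hydrogens it has in the reactant, silicon keeps its three, and the methoxy group stays on C2. In the product, C5 and C7 make up a vinyl group with C5 as its terminal methylene. That vinyl group hangs on C2, which now bears the oxygen of the methoxy group, Si1, C7 and one hydrogen. These are four different groups, and the product is drawn with one defined configuration at C2.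

Counted from the reactant at its lowest located minimum; in this class one molecule passes through the saddle point; all at B3LYP-D3(BJ)/def2-SVP in the gas phase, the geometries and harmonic frequencies too. Added here is the change in zero-point energy, the energy that a molecule's vibrations keep even at absolute zero. A correction of -1.5 kcal/mol leads from 57.5 kcal/mol in electronic energy to 56.0 kcal/mol with zero-point energy. Four in five of 145 counted reactions of the class show a correction from -1.3 kcal/mol to -0.9 kcal/mol, median -1.1 kcal/mol. A margin of 0.2 kcal/mol around the electronic barrier less 1.1 kcal/mol took in at least four in five of these reactions: keep it for a further reaction. What the median correction gives here, 56.4 kcal/mol, misses the computed 56.0 kcal/mol by 0.4 kcal/mol: outside the margin.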